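The pentafluorophenyl member is drawn as `C[C:8]#[C:9]C.Fc1c(F)c(F)c([S:4][OH:7])c(F)c1F>>C/[CH:8]=[C:9](\C)[S@:4](c1c(F)c(F)c(F)c(F)c1F)=[O:7]`. The methyl member is drawn as `C[C:8]#[C:9]C.C[S:4][OH:7]>>C/[CH:8]=[C:9](\C)[S@@:4](C)=[O:7]`. Read from left to right, both reactions drawn here are of one class: each is a syn addition of a sulfenic acid to an alkyne over five centres, giving the vinyl sulfoxide.

Both reactions start from the same alkyne, `C[C:8]#[C:9]C`, a chain of four carbons in which the triple bond joins the two inner atoms, C8 and C9, and each of these carries one methyl group. The second molecule is in each case a sulfenic acid: a divalent sulfur, S4, bears a hydroxyl group made up of O7 and H7, and its other bond goes to the group that distinguishes the two reactions. In both members C8-H7 and C9-S4 form and O7-H7 breaks, all in the same step. C8-C9, triple in the alkyne, stands as a double bond in the product, and so does S4-O7, single in the sulfenic acid.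

The one group changed is the substituent on S4. In the pentafluorophenyl member it is a ring of six carbons, five of them bearing fluorine and the sixth bonded to S4; in the methyl member it is a single methyl group. This group therefore sits directly on a reacting atom, one that gains a bond to C9, and its own bond to S4 stays intact.

The products are the vinyl sulfoxides `C/[CH:8]=[C:9](\C)[S@@:4](=[O:7])c1c(F)c(F)c(F)c(F)c1F` from the pentafluorophenyl member and `C/[CH:8]=[C:9](\C)[S@@:4](C)=[O:7]` from the methyl member. In each, C8 carries the former H7 and one methyl group, C9 carries the other methyl group and S4, and S4 keeps O7 and the varied group.

Every barrier below is computed at B3LYP-D3(BJ)/def2-SVP in the gas phase; which barrier is the lower is said only for gaps over 1.0 kcal/mol; the zero of both barriers is the separated molecules; both kinds of energy are computed on one set of geometries, optimised at B3LYP-D3(BJ)/def2-SVP, with the harmonic frequencies from there; a zero-point-corrected energy holds the electronic energy and the zero-point energy of the harmonic vibrations. For the pentafluorophenyl member the barrier in electronic energy is 12.9 kcal/mol, for the methyl member it is 11.2 kcal/mol: the methyl member has the lower barrier, by 1.7 kcal/mol. In the zero-point-corrected energy one finds a barrier of 11.2 kcal/mol for the pentafluorophenyl member and of 9.9 kcal/mol for the methyl member; between the two lies a gap of 1.3 kcal/mol, the methyl member being the lower. Between electronic energy and the zero-point-corrected energy the two barriers move by -1.7 kcal/mol (the pentafluorophenyl member) and -1.3 kcal/mol (the methyl member); with its sign, as the methyl member's barrier less the pentafluorophenyl member's, the gap reads -1.7 kcal/mol and then -1.3 kcal/mol: a move of 0.4 kcal/mol. Over 208 counted pairs, made of 166 reactions of this class, a single barrier moves by a median of 1.3 kcal/mol, the gap of a pair by a median of 0.2 kcal/mol, signs left aside; eight of ten gaps stay within 0.4 kcal/mol; the order that is called in electronic energy, in 96 pairs, stands in the zero-point-corrected energy in 91, is turned round in none and is too close to call in 5; the count takes in this pair too. Where a further pair of the class comes in, the gap in electronic energy carries over to the zero-point-corrected energy as it is, within 0.4 kcal/mol in eight cases of ten; a single barrier is another matter: its median move, 1.3 kcal/mol, is at least twice the gap's, 0.2 kcal/mol; how true the harmonic treatment is lies outside these numbers. This pair's gap moves by 0.4 kcal/mol, within the allowance of 0.4 kcal/mol; the pair's order holds: the methyl member has the lower barrier in electronic energy and in the zero-point-corrected energy.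

How often such an estimate holds was counted on some computed cases of the class; for further cases it may hold less often.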